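State how high the barrier of `C[C:3]1=[C:8](C(F)F)[O:2][C:6](=[O:7])[C:9]1=O>>C[C:3]([C:8](C(F)F)=[O:2])=[C:9]=O.[C-:6]#[O+:7]` is, and which choices move that figure.

The reactant is a five-membered ring. C3 carries a methyl group, C8 carries a difluoromethyl group, and the two share the ring double bond. O2 links C8 to C6, C6 bears the exocyclic oxygen O7, and C9 bears a carbonyl oxygen of its own. The step drawn here, read from left to right, is a loss of carbon monoxide from a furan-2,3-dione to an alpha-oxoketene. Both O2-C6 and C6-C9 break, so C6 and O7 leave as carbon monoxide. In the same step C9-C3 rises to a double bond, O2-C8 rises to a double bond, C6-O7 rises to a triple bond and C3-C8 drops to a single bond.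

The forecaster reasoned that the small ring with its four trigonal carbons and the very strong bond of the leaving molecule would favour the step. The forecaster thought that the lost carbon-carbon bond and the high-energy ketene would oppose it. The forecaster judged that the barrier should be thermally accessible. The forecaster concluded that the ketene and carbon monoxide would lie above the conjugated ring in electronic energy.

For the answer, the level is ωB97M-V/def2-TZVP//B3LYP-D3(BJ)/def2-SVP in the gas phase and the energies are given in electronic energy, unless something else is named; a barrier is counted from the reactant at its lowest located minimum. The climb from ring to saddle point comes to a barrier of 28.8 kcal/mol in electronic energy above the reactant at its lowest located minimum at ωB97M-V/def2-TZVP//B3LYP-D3(BJ)/def2-SVP in the gas phase. The blind forecast of 33.0 kcal/mol for the barrier in electronic energy above the reactant at its lowest located minimum at ωB97M-V/def2-TZVP//B3LYP-D3(BJ)/def2-SVP in the gas phase came out 4.2 kcal/mol too high.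

With zero-point energy the calculation arrives at a barrier of 26.3 kcal/mol in electronic energy with zero-point energy above the reactant at its lowest located minimum at ωB97M-V/def2-TZVP//B3LYP-D3(BJ)/def2-SVP in the gas phase. The next kind of energy gives a barrier of 26.8 kcal/mol in enthalpy above the reactant at its lowest located minimum at ωB97M-V/def2-TZVP//B3LYP-D3(BJ)/def2-SVP in the gas phase. Free energy comes next, with a barrier of 25.7 kcal/mol in free energy (harmonic, 1 atm) above the reactant at its lowest located minimum at ωB97M-V/def2-TZVP//B3LYP-D3(BJ)/def2-SVP in the gas phase. The low-mode treatment yields a barrier of 25.6 kcal/mol in free energy (low modes after Grimme, 1 atm) above the reactant at its lowest located minimum at ωB97M-V/def2-TZVP//B3LYP-D3(BJ)/def2-SVP in the gas phase. Changing the standard state gives a barrier of 25.7 kcal/mol in free energy (harmonic, 1 M) above the reactant at its lowest located minimum at ωB97M-V/def2-TZVP//B3LYP-D3(BJ)/def2-SVP in the gas phase and a barrier of 25.6 kcal/mol in free energy (low modes after Grimme, 1 M) above the reactant at its lowest located minimum at ωB97M-V/def2-TZVP//B3LYP-D3(BJ)/def2-SVP in the gas phase.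

The geometries can stay while the method changes: on the geometries optimised at B3LYP-D3(BJ)/def2-SVP, the saddle point's and those of the minima on both sides, the barrier in electronic energy above the reactant at its lowest located minimum in the gas phase comes to 28.7 kcal/mol at B3LYP-D3(BJ)/def2-SVP, 27.1 kcal/mol at B3LYP-D3(BJ)/6-31G(d), 28.0 kcal/mol at M06-2X/6-311+G(d,p), 30.8 kcal/mol at M06-2X/6-31G(d) and 28.8 kcal/mol at ωB97M-V/def2-TZVP. Three shifts can be read from that comparison. To begin with, set against B3LYP-D3(BJ)/def2-SVP, B3LYP-D3(BJ)/6-31G(d)//B3LYP-D3(BJ)/def2-SVP lowers the barrier, counted from the reactant at its lowest located minimum, by 1.6 kcal/mol, both in electronic energy in the gas phase. Next, set against B3LYP-D3(BJ)/def2-SVP, M06-2X/6-31G(d)//B3LYP-D3(BJ)/def2-SVP raises the barrier, counted from the reactant at its lowest located minimum, by 2.2 kcal/mol, both in electronic energy in the gas phase. Then, set against B3LYP-D3(BJ)/def2-SVP, M06-2X/6-311+G(d,p)//B3LYP-D3(BJ)/def2-SVP moves the barrier, counted from the reactant at its lowest located minimum, by 0.7 kcal/mol, which counts as about the same, both in electronic energy in the gas phase.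

Solvent shifts come at the end of the survey: going from the gas phase to a conductor-like polarizable continuum model of toluene at B3LYP-D3(BJ)/def2-SVP, in electronic energy, raises the barrier, counted from the reactant at its lowest located minimum, by 1.8 kcal/mol, and going from the gas phase to the SMD (solvation model based on density) continuum model of toluene at B3LYP-D3(BJ)/def2-SVP, in electronic energy, raises the barrier, counted from the reactant at its lowest located minimum, by 2.8 kcal/mol. For the second solvent, going from the gas phase to a conductor-like polarizable continuum model of acetonitrile at B3LYP-D3(BJ)/def2-SVP, in electronic energy, raises the barrier, counted from the reactant at its lowest located minimum, by 3.3 kcal/mol, and going from the gas phase to the SMD (solvation model based on density) continuum model of acetonitrile at B3LYP-D3(BJ)/def2-SVP, in electronic energy, raises the barrier, counted from the reactant at its lowest located minimum, by 4.7 kcal/mol.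

There remains the place where the step leads. The path ends with a reaction energy of 11.9 kcal/mol in electronic energy between the minima at the two ends of the path at ωB97M-V/def2-TZVP//B3LYP-D3(BJ)/def2-SVP in the gas phase. The separated products show a reaction energy of 11.9 kcal/mol in electronic energy between the separate, relaxed molecules of the two sides at ωB97M-V/def2-TZVP//B3LYP-D3(BJ)/def2-SVP in the gas phase. The geometry's own method shows a reaction energy of 17.9 kcal/mol in electronic energy between the minima at the two ends of the path at B3LYP-D3(BJ)/def2-SVP in the gas phase. The blind forecast of 8.0 kcal/mol for the reaction energy in electronic energy between the separate, relaxed molecules of the two sides at ωB97M-V/def2-TZVP//B3LYP-D3(BJ)/def2-SVP in the gas phase came out 3.9 kcal/mol too low.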